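`CC(C)/[CH:7]=[S+:1]/[O-:2].C[C:3](C(F)F)=[CH2:8]>>CC(C)[C@@H:7]1[S:1][O:2][C@@:3](C)(C(F)F)[CH2:8]1`

`CC(C)/[CH:7]=[S+:1]/[O-:2].C[C:3](C1CC1)=[CH2:8]>>CC(C)[C@H:7]1[S:1][O:2][C@:3](C)(C2CC2)[CH2:8]1`

The pair shown is made of two reactions of a single class: from left to right as drawn, a 1,3-dipolar cycloaddition of a sulfine (a thiocarbonyl oxide) to an alkene each time.

The difluoromethyl member and the cyclopropyl member have the same sulfine on the left-hand side: C7, which carries an isopropyl group, is doubly bonded to S1, and S1 bears a positive formal charge and is singly bonded to O2, which bears a negative one. The other molecule on the left-hand side of each member is an alkene whose C8 is a terminal methylene end and whose C3 carries a methyl group and the one group that differs. On the right-hand side each member has a ring of five atoms, running C7, S1, O2, C3, C8, with neither formal charge left. Two bonds form, the same in both members: C7-C8 joins the methylene end of the alkene to the sulfine carbon, and O2-C3 joins the sulfine oxygen to the substituted alkene carbon. C7-S1 drops to a single bond, and C8-C3 drops to a single bond. The changed group is a difluoromethyl group in the difluoromethyl member and a cyclopropyl group in the cyclopropyl member. It sits directly on C3, an atom whose bonds change: on the left-hand side on a carbon of the double bond, on the right-hand side on the ring carbon bonded to O2.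

The same structures, those optimised at B3LYP-D3(BJ)/def2-SVP, are used at both levels; only the level changes; the reaction energies stay electronic and in the gas phase; a reaction energy is, for both members, the difference between the separate, relaxed molecules of the two sides, left-hand side subtracted from right-hand side; which member has the lower, that is the more negative, reaction energy is said only for differences above 1.0 kcal/mol.

For the reaction energy at B3LYP/def2-SVP the calculation returns -38.6 kcal/mol for the difluoromethyl member and -37.4 kcal/mol for the cyclopropyl member; the difluoromethyl member's reaction energy is the lower of the two, by 1.2 kcal/mol.

The difluoromethyl member has a reaction energy of -47.3 kcal/mol at B3LYP-D3(BJ)/def2-SVP, the cyclopropyl member one of -47.2 kcal/mol; neither is named as the lower, since 0.1 kcal/mol is too close to call.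

The cyclopropyl member's reaction energy less the difluoromethyl member's equals the energy of an exchange on paper, in which the cyclopropyl member's reaction runs forwards and the difluoromethyl member's backwards.

As the level changes, the difluoromethyl member's reaction energy shifts by -8.7 kcal/mol, the cyclopropyl member's by -9.8 kcal/mol: the difference goes from +1.2 kcal/mol to +0.1 kcal/mol, a change of 1.1 kcal/mol.

For 480 pairs from 376 reactions of the class, signs aside, the median is 9.4 kcal/mol for a reaction energy's shift and 0.5 kcal/mol for a difference's change, and 1.2 kcal/mol bounds the change in eight pairs out of ten; for the 372 pairs that can be ranked at B3LYP/def2-SVP, the ranking at B3LYP-D3(BJ)/def2-SVP is the same in 347, reversed in none and too close to call in 25; that count includes this pair.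

Given a further pair from this class, the difference at B3LYP/def2-SVP serves as the estimate at B3LYP-D3(BJ)/def2-SVP, to within 1.2 kcal/mol eight times out of ten; of the 372 ranked pairs the ranking survives in 347; single reaction energies are shifted at least twice as much, 9.4 kcal/mol against 0.5 kcal/mol in the median; what is measured is the change of level, not the error of either level.

This pair's own difference changes by 1.1 kcal/mol between the two settings, within the rule's 1.2 kcal/mol; the difluoromethyl member lies lower at B3LYP/def2-SVP, while at B3LYP-D3(BJ)/def2-SVP no lower member can be named.

How often such an estimate holds was counted on some computed cases of the class; for further cases it may hold less often.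

A basis as small as def2-SVP describes oxidised sulfur poorly. B3LYP-D3(BJ)/def2-SVP puts the reaction energies too low: on the same geometries ωB97M-V/def2-TZVP gives -38.4 kcal/mol for the difluoromethyl member and -38.6 kcal/mol for the cyclopropyl member.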